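`C[c:9]1[n:3][n:7][cH:4][n:6][n:11]1.C[C:5]#[CH:2]`

C9 of the azine carries a methyl group, and C4, across the ring from it, carries a hydrogen. In the alkyne, C5 carries a methyl group and C2 a hydrogen. The reaction as drawn is `C[c:9]1[n:3][n:7][cH:4][n:6][n:11]1.C[C:5]#[CH:2]>>C[C@:9]12[N:3]=[N:7][C@H:4]([N:6]=[N:11]1)[C:5](C)=[CH:2]2`.

The step drawn here, read from left to right, is a Diels-Alder reaction of an azine with an alkyne.

What is each molecule? `C[c:9]1[n:3][n:7][cH:4][n:6][n:11]1` is a six-membered ring of four nitrogens and two carbons: N3 and N7 link C9 to C4 along one edge, and N11 and N6 link them along the other. `[CH:2]#[C:5]C` is propyne, with its triple bond between C5 and C2.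

Which bonds form? Two bonds form, C9-C2 and C4-C5. The methyl-bearing carbon of the azine joins the hydrogen-bearing end of the alkyne, and the hydrogen-bearing carbon of the azine joins the methyl-bearing end.

What happens to the bonds already there? C9-N3, C9-N11, N7-C4 and N6-C4 each drop to a single bond. N3-N7 and N11-N6 each rise to a double bond. C2-C5 goes from a triple bond to a double bond.

What is new in the product, `C[C:5]1=[CH:2][C@:9]2(C)[N:11]=[N:6][C@H:4]1[N:7]=[N:3]2`? It has a bicyclic frame: C9 and C4 are bridgeheads joined by three two-atom bridges, and each of them now bears four single bonds.

Both barriers count from the separated molecules, at B3LYP-D3(BJ)/def2-SVP, with geometries and harmonic frequencies of that level, as ideal gases at 298.15 K and 1 atm each; in this class two molecules meet at the saddle point. Zero-point energy, thermal enthalpy and entropy all change on the way up; the first two changes, and minus the temperature times the third, make the electronic barrier a free energy of activation. This step has an electronic barrier of 14.2 kcal/mol; in free energy it stands at 28.7 kcal/mol: a correction of +14.5 kcal/mol. By itself the entropy term is +14.0 kcal/mol: two molecules that moved freely are one unit at the saddle point, and that motion is now vibration. +14.5 kcal/mol is the median correction over 182 of the class's steps, and +12.5 kcal/mol to +16.4 kcal/mol holds four in five of them; the step told here lies inside that range. On a further step of the class add 14.5 kcal/mol to the electronic barrier and keep a margin of 2.0 kcal/mol: that held in at least four of five counted steps. Here: 28.7 kcal/mol by the sum, 28.7 kcal/mol by the calculation: 0.0 kcal/mol apart, inside the margin.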